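`COC(=O)c1ccc([C@:1]2(C(F)(F)F)[CH2:3][C:6](=O)[O:4]2)cc1`

C1 bears a trifluoromethyl group and a benzene ring whose para position holds a methyl ester, and it is the one stereocentre of the molecule. Next to it stands C3, a methylene carbon with two hydrogens and no other substituent. C6, the neighbour of C3, is a carbonyl carbon, and O4 links C6 back to C1. These four atoms close a four-membered ring, a beta-lactone. The reaction as drawn is `COC(=O)c1ccc([C@:1]2(C(F)(F)F)[CH2:3][C:6](=O)[O:4]2)cc1>>COC(=O)c1ccc([C:1](C(F)(F)F)=[O:4])cc1.O=[C:6]=[CH2:3]`.

On the right of the arrow stand two molecules: the aryl trifluoromethyl ketone `COC(=O)c1ccc([C:1](=[O:4])C(F)(F)F)cc1` and ketene, `[CH2:3]=[C:6]=O`. Read across the arrow, the ring comes apart into two fragments of two ring atoms each: C1 and O4 end up in the ketone, C3 and C6 in ketene. The ring has two pairs of opposite bonds. One pair, C3-C1 and O4-C6, breaks. In the other pair, C1-O4 rises to a double bond, the carbonyl of the ketone, and C3-C6 rises to a double bond, the carbon-carbon bond of ketene.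

The atoms can be followed one at a time. O4, the ring oxygen of the lactone, becomes the ketone oxygen. C6 keeps its exocyclic oxygen and parts from O4, and that exocyclic oxygen is the oxygen of ketene. C3 keeps both hydrogens and becomes the methylene end of ketene. C1 has four different substituents in the lactone and three in the ketone, so the stereocentre exists only on the left of the arrow. No hydrogen moves, the methyl ester and the trifluoromethyl group pass through as drawn, and every bond that changes lies in the ring. One molecule goes in and two come out.

How high does the saddle point between the lactone and these two products stand?

Energies are electronic, at B3LYP-D3(BJ)/def2-SVP; the barrier is counted from the minimum at the reactant end of the path; each number in a solvent rests on single points at the gas-phase geometries and is set against the gas phase; 0.5 kcal/mol or less counts as about the same. For this cleavage of the lactone the calculation finds a barrier of 53.1 kcal/mol in the gas phase. In the conductor-like model acetonitrile raises the barrier by 2.1 kcal/mol and toluene raises it by 1.2 kcal/mol. In SMD acetonitrile raises the barrier by 2.8 kcal/mol and toluene raises it by 1.5 kcal/mol. Between the conductor-like model and SMD the barrier differs most for acetonitrile: by 0.7 kcal/mol, SMD's being the higher. The charges are IAO charges. The labelled atoms are C1, C3, C6 and O4 of the lactone as drawn: C3-C1 and O4-C6 break, while C3-C6 and C1-O4 each rise to a double bond. Signs aside, the labelled atoms bear 0.27 e more charge at the transition state than at the reactant end of the path. Of every 100 steps computed alike whose labelled atoms bear over 0.10 e more charge, signs aside, at the transition state, acetonitrile in the conductor-like model lowers the barrier in 64, leaves it about the same in 20 and raises it in 16: this step is one of the 16 with the higher barrier; in SMD acetonitrile raises this step's barrier.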